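Which bonds have to be made and broken when this azimine meets this alkene, `C/[N:9]=[N+:5](\C)[N-:3]C(=O)C(F)(F)F.C/[CH:2]=[CH:8]/C>>C[N:9]1[N:5](C)[N:3](C(=O)C(F)(F)F)[C@H:8](C)[C@H:2]1C`?

Nothing has to be broken outright: two bonds have to be made, N9-C2 and N3-C8, and two drawn double bonds, N9-N5 and C2-C8, each drop to a single bond. Every atom of both molecules stays in the product. As drawn, from left to right, this step is a 1,3-dipolar cycloaddition of an azimine to an alkene.

Start with the azimine. It is an open chain of three nitrogens, N9, N5 and N3. N9 carries a methyl group and is joined to N5 by the double bond. N5, the middle atom, carries the second methyl group and the formal positive charge. N3 carries the formal negative charge and a trifluoroacetyl group: a carbonyl carbon bound to N3, with a trifluoromethyl group beyond it. N5-N3 is drawn as a single bond on both sides of the arrow.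

Now the alkene. C2 and C8 are joined by the double bond, each carries one hydrogen and one methyl group, and the two methyl groups stand trans across C2-C8 as drawn. The labels pair the atoms: the chain end N9 meets C2, and the chain end N3 meets C8.

In the product, N9, N5, N3, C8 and C2 make a saturated ring of five atoms, three nitrogens in a row and two carbons, and all three nitrogens are neutral as drawn. N9 and N5 each keep their methyl group, N3 keeps its trifluoroacetyl group, and C2 and C8, each with its methyl group and hydrogen, are now stereocentres.

Both barriers are electronic energies in the gas phase, counted from the separated molecules, on geometries from B3LYP-D3(BJ)/def2-SVP. The barrier of this step: 3.9 kcal/mol at B3LYP-D3(BJ)/def2-SVP; 11.3 kcal/mol at ωB97M-V/def2-TZVP; the move, +7.4 kcal/mol. Of its class 154 steps are computed alike: for them that move has a median of +7.6 kcal/mol, and eight of ten lie between +5.4 kcal/mol and +9.5 kcal/mol: this step lies inside that span. Add the class's median to a barrier at B3LYP-D3(BJ)/def2-SVP: in eight of ten or more of these steps the sum lay within 2.2 kcal/mol of the barrier at ωB97M-V/def2-TZVP; on a next step of the class allow for as much. For this step the sum is 11.5 kcal/mol and the barrier at ωB97M-V/def2-TZVP 11.3 kcal/mol: 0.2 kcal/mol apart, within the allowance.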